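Which bonds have to be made and broken in `CCC[C@@H]1C[C@H:5]2[CH:7]=[N:3][C@@H:2]1[N:9]=[N:1]2>>CCC[C@@H]1C[CH:5]=[CH:7][N:3]=[CH:2]1.[N:1]#[N:9]`, and what stands on each side of the arrow?

The step drawn here, read from left to right, is a retro-Diels-Alder loss of dinitrogen from the bicyclic adduct of an azine and an alkene.

Two bonds break, C5-N1 and N9-C2; every other change is one of bond order between atoms already joined. The reactant is a bicycle with three bridges of two atoms each. Its bridgeheads are C5 and C2, each with one hydrogen, and both are stereocentres as drawn. One bridge is N1 and N9, joined by a double bond, with N1 on C5 and N9 on C2; neither nitrogen carries anything further. The second bridge is C7 and N3, also joined by a double bond, with C7, which has one hydrogen, on C5 and N3 on C2. The third bridge has a methylene group on C5 and, on C2, a ring carbon that bears an unbranched propyl group. On the product side stand two molecules. One is dinitrogen, in which N1-N9 rises to a triple bond. The other is a monocyclic six-membered ring holding one nitrogen atom. In it C5-C7 rises to a double bond, C2-N3 rises to a double bond, and N3-C7 drops to a single bond. C5 and C2 are there doubly bonded atoms with one hydrogen each.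

By reaction energy is meant the difference between the separate, relaxed molecules of the two sides; the energies are electronic, in the gas phase; the geometries come from B3LYP-D3(BJ)/def2-SVP and stay the same at both levels.

This step's reaction energy reads -29.6 kcal/mol at B3LYP-D3(BJ)/def2-SVP and -35.3 kcal/mol at B3LYP-D3(BJ)/def2-TZVP; that is a shift of -5.7 kcal/mol.

Within the class, over 538 counted steps, the same change of level shifts the reaction energy by -5.9 kcal/mol in the median, by -6.4 kcal/mol to -5.3 kcal/mol in eight of ten; this step, one of those counted, lies inside that span.

For a further step in this class, take 5.9 kcal/mol off the value at B3LYP-D3(BJ)/def2-SVP, and the result estimates that step's reaction energy at B3LYP-D3(BJ)/def2-TZVP; 0.6 kcal/mol is the margin, as far as that span reaches from the median; the margin is on the shift between the two levels alone, not on how accurate either level is.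

For this step the rule yields -29.6 kcal/mol less 5.9 kcal/mol, that is -35.5 kcal/mol, where B3LYP-D3(BJ)/def2-TZVP gives -35.3 kcal/mol, 0.2 kcal/mol away, inside the margin.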